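`CC(=O)c1ccc([C:4]2=[CH:6][C:1](=O)[C@H:7]2C)cc1>>CC(=O)c1ccc(/[C:4]([CH:6]=[C:1]=O)=[CH:7]/C)cc1`

`C[C@@H:7]1[C:1](=O)[CH:6]=[C:4]1c1c(F)c(F)c(F)c(F)c1F>>C/[CH:7]=[C:4](/c1c(F)c(F)c(F)c(F)c1F)[CH:6]=[C:1]=O`

As drawn, from left to right, either reaction is an electrocyclic ring opening of a cyclobutenone to a vinylketene.

Common to the 4-acetylphenyl member and the pentafluorophenyl member is the reacting skeleton. Each reactant has a four-membered carbocycle with one ketone group and one carbon-carbon double bond in the ring. Going round the ring from the carbonyl carbon C1, one meets C6, which bears a hydrogen, then C4, doubly bonded to C6, then C7, which carries a hydrogen and a methyl group and is bonded back to C1. C7 is a stereocentre.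

In both reactions one bond breaks: C1-C7, the single bond between the carbonyl carbon and C7, and the ring opens. The drawing holds no new connection between atoms. C1-C6 rises to a double bond, C4-C7 rises to a double bond, and C6-C4 drops to a single bond.

The one group that is changed is the aryl group on C4. C4 is neither end of the breaking bond; it stands next to C7, an end of that bond. In the 4-acetylphenyl member this group is a benzene ring with an acetyl group para to C4. In the pentafluorophenyl member it is a benzene ring with fluorine on all five remaining positions, two of them ortho to C4.

Each product is an open chain: the ketene unit runs from the oxygen through C1 to C6, C6 is bonded to C4, and C4, with its aryl group, is doubly bonded to C7, which holds the methyl group.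

Electronic energy and the level B3LYP-D3(BJ)/def2-SVP apply to every barrier here; which barrier is the lower is said only for gaps over 1.0 kcal/mol; both media use one set of geometries, optimised in the gas phase; a barrier means, for both members, the height above the reactant at its lowest located minimum.

The barriers in the gas phase are 28.5 kcal/mol for the 4-acetylphenyl member and 30.7 kcal/mol for the pentafluorophenyl member; the gap is 2.2 kcal/mol, and the lower barrier is the 4-acetylphenyl member's.

For the 4-acetylphenyl member the barrier in a conductor-like polarizable continuum model of toluene is 29.6 kcal/mol, for the pentafluorophenyl member it is 31.7 kcal/mol; between the two lies a gap of 2.1 kcal/mol, the 4-acetylphenyl member being the lower.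

The barriers move by +1.1 kcal/mol for the 4-acetylphenyl member and by +1.0 kcal/mol for the pentafluorophenyl member between the gas phase and the conductor-like model of toluene: the gap (the pentafluorophenyl member's barrier less the 4-acetylphenyl member's) goes from +2.2 kcal/mol to +2.1 kcal/mol and so moves by 0.1 kcal/mol.

Over 350 counted pairs, made of 307 reactions of this class, a gap moves by 0.2 kcal/mol in the median where a barrier moves by 0.8 kcal/mol (sizes alone), and by 0.4 kcal/mol or less in eight pairs of ten; of the 237 pairs whose gap is called in the gas phase, the order in the conductor-like model of toluene is the same in 224, the reverse in none and too close to call in 13; this pair is among those counted.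

Turning to a further pair of the class, carry the gap over from the gas phase to the conductor-like model of toluene unchanged and allow 0.4 kcal/mol, which covers eight cases of ten; against a gap's 0.2 kcal/mol, a barrier's own median move is 0.8 kcal/mol: twice as much or more; the 0.4 kcal/mol comes from the spread of the gaps' moves and says nothing of the error of the continuum model.

This pair's own move of the gap, 0.1 kcal/mol, lies within the 0.4 kcal/mol that covers eight cases of ten; and the order stands: the lower barrier is the 4-acetylphenyl member's in the gas phase and in the conductor-like model of toluene.

How often such an estimate holds was counted on some computed cases of the class; for further cases it may hold less often.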